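Look at what is drawn, and take it atom by atom: `N#CC[N:7]=[N+:1]=[N-:2].C[C:8](C)=[CH:6]C(=O)C(F)(F)F>>C[C:8]1(C)[N:2]=[N:1][N:7](CC#N)[C@H:6]1C(=O)C(F)(F)F`. On the azide, N7 carries a cyanomethyl group, N1 is the middle nitrogen and N2 is the terminal one. On the alkene, C8 carries two methyl groups, while C6 carries one hydrogen and a carbonyl group bearing a trifluoromethyl group. The step drawn here, read from left to right, is a 1,3-dipolar cycloaddition of an azide to an alkene. What changes on paper? Two bonds form, N7-C6 and N2-C8, and they close a five-membered ring holding N1, N2, N7, C6 and C8. In the same step C6-C8 drops to a single bond, and so does N7-N1.

How hard should this be, judging from the drawing alone? The forecaster reasoned that the carbonyl group should activate the alkene. It expected the two methyl groups on C8 to offset that activation. And what should the step release? The forecaster reasoned that trading two pi bonds for two sigma bonds should release energy. It expected the azide's lost stabilisation to give some of that energy back.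

Now to the numbers, and first to the terms: what follows is electronic energy at ωB97M-V/def2-TZVP on geometries from B3LYP-D3(BJ)/def2-SVP in the gas phase, with each barrier counted from the separated molecules, wherever nothing else is named. The calculation places the saddle point at a 21.1 kcal/mol barrier above the separated molecules, in electronic energy at ωB97M-V/def2-TZVP//B3LYP-D3(BJ)/def2-SVP in the gas phase. The blind forecast of 19.0 kcal/mol for the barrier in electronic energy above the separated molecules at ωB97M-V/def2-TZVP//B3LYP-D3(BJ)/def2-SVP in the gas phase proved 2.1 kcal/mol too low.

But which barrier do you mean? Include zero-point energy and you reach a 22.4 kcal/mol barrier above the separated molecules, in electronic energy with zero-point energy at ωB97M-V/def2-TZVP//B3LYP-D3(BJ)/def2-SVP in the gas phase. Enthalpy brings you to a 21.7 kcal/mol barrier above the separated molecules, in enthalpy at ωB97M-V/def2-TZVP//B3LYP-D3(BJ)/def2-SVP in the gas phase. Free energy stands at a 36.5 kcal/mol barrier above the separated molecules, in free energy (harmonic, 1 atm) at ωB97M-V/def2-TZVP//B3LYP-D3(BJ)/def2-SVP in the gas phase. Grimme's treatment of low modes gives each vibration an entropy between that of a harmonic oscillator and that of a free rotor, closer to the rotor the softer the vibration, while zero-point energy and enthalpy stay harmonic. With those low modes the figure is a 36.9 kcal/mol barrier above the separated molecules, in free energy (low modes after Grimme, 1 atm) at ωB97M-V/def2-TZVP//B3LYP-D3(BJ)/def2-SVP in the gas phase. Now change the standard state, and the harmonic treatment gives a 34.6 kcal/mol barrier above the separated molecules, in free energy (harmonic, 1 M) at ωB97M-V/def2-TZVP//B3LYP-D3(BJ)/def2-SVP in the gas phase. The low-mode treatment, on that same state, gives a 35.0 kcal/mol barrier above the separated molecules, in free energy (low modes after Grimme, 1 M) at ωB97M-V/def2-TZVP//B3LYP-D3(BJ)/def2-SVP in the gas phase.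

And where do you start counting? Move the zero and you get a 28.2 kcal/mol barrier above the complex of the two partners, in electronic energy at ωB97M-V/def2-TZVP//B3LYP-D3(BJ)/def2-SVP in the gas phase. Keep that zero and turn to free energy, and the value is a 31.7 kcal/mol barrier above the complex of the two partners, in free energy (harmonic, 1 M) at ωB97M-V/def2-TZVP//B3LYP-D3(BJ)/def2-SVP in the gas phase. How far apart do the two zeros lie? Counted from the complex of the two partners the barrier in electronic energy at B3LYP-D3(BJ)/def2-SVP in the gas phase is 10.6 kcal/mol higher than counted from the separated molecules. The depth of the complex is no sharp number here: in a double-zeta basis close partners borrow each other's basis functions, and that lowers both the complex and the transition state by a few kcal/mol against the separated molecules.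

Where does the step lead? The step ends at a -28.6 kcal/mol reaction energy between the separate, relaxed molecules of the two sides, in electronic energy at ωB97M-V/def2-TZVP//B3LYP-D3(BJ)/def2-SVP in the gas phase. As for the overall energy change, the blind forecast of -27.0 kcal/mol for the reaction energy in electronic energy between the separate, relaxed molecules of the two sides at ωB97M-V/def2-TZVP//B3LYP-D3(BJ)/def2-SVP in the gas phase proved 1.6 kcal/mol too high, which counts as a hit. You also meet a -21.5 kcal/mol reaction energy between the minima at the two ends of the path, in electronic energy at ωB97M-V/def2-TZVP//B3LYP-D3(BJ)/def2-SVP in the gas phase. The calculation closes on a -15.2 kcal/mol reaction energy between the minima at the two ends of the path, in electronic energy at B3LYP-D3(BJ)/def2-SVP in the gas phase.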